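`C[C@@H:6]1[S:3][CH:1]=[C:9]1[N+](=O)[O-]>>C/[CH:6]=[C:9](\[N+](=O)[O-])[CH:1]=[S:3]`

`C[C@@H:6]1[S:3][CH:1]=[C:9]1c1ccoc1>>C/[CH:6]=[C:9](\c1ccoc1)[CH:1]=[S:3]`

As drawn, from left to right, either reaction is a four-electron ring opening of a 2H-thiete.

A single change separates the two structures: the nitro member carries a nitro group on C9, and the 3-furyl member carries a 3-furyl group on the same atom. Everything else in the two reactants is drawn alike. Each reactant has a four-membered ring with one sulfur atom. Going round it, S3 is bonded to C1, C1 to C9 by a double bond, C9 to C6, and C6 back to S3. C1 bears one hydrogen, and C6 bears one hydrogen and a methyl group. In the nitro member, nitrogen is the atom joined to C9, and it bears two oxygens; in the 3-furyl member, a carbon of a furan ring is joined to C9. The varied group sits on a ring atom bonded directly to C6, one end of the bond that breaks; it stands on neither S3 nor C6. In both members S3-C6 breaks, and no bond forms between atoms that were apart. S3-C1 rises to a double bond, C9-C6 rises to a double bond, and C1-C9 drops to a single bond. Each product is an open-chain thioaldehyde with C1 double-bonded to S3, and C9 keeps its group, now on the double bond to C6, which still bears its methyl group.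

No structure is optimised anew for the other kind of energy: geometries and harmonic frequencies are those of B3LYP-D3(BJ)/def2-SVP; at 1.0 kcal/mol or less a gap counts as too close to call; either member's barrier starts from the reactant at its lowest located minimum; the level B3LYP-D3(BJ)/def2-SVP and the gas phase apply to every barrier here; to get the zero-point-corrected energy, the harmonic vibrations' zero-point energy is added to the electronic energy.

The nitro member comes to a barrier of 20.4 kcal/mol in electronic energy, the 3-furyl member to one of 22.7 kcal/mol: the nitro member has the lower barrier, by 2.3 kcal/mol.

In the zero-point-corrected energy, the nitro member has a barrier of 19.1 kcal/mol and the 3-furyl member one of 21.3 kcal/mol: the two lie 2.2 kcal/mol apart, and the nitro member has the lower barrier.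

From electronic energy to the zero-point-corrected energy the nitro member's barrier moves by -1.3 kcal/mol and the 3-furyl member's by -1.4 kcal/mol; the gap, the 3-furyl member's barrier less the nitro member's, goes from +2.3 kcal/mol to +2.2 kcal/mol: a move of 0.1 kcal/mol.

Taking the counted pairs of the class together, 54 pairs of 45 reactions, a gap moves by 0.1 kcal/mol in the median where a barrier moves by 0.9 kcal/mol (sizes alone), and by 0.4 kcal/mol or less in eight pairs of ten; counted over the 37 pairs whose gap is called in electronic energy: the same order in the zero-point-corrected energy in 37, the other order in none, too close to call in none; this pair is one of those counted.

Turning to a further pair of the class, what the gap is in electronic energy serves as the estimate in the zero-point-corrected energy, and eight of ten stay within 0.4 kcal/mol of that; a barrier by itself moves by 0.9 kcal/mol in the median, at least twice as far as a gap (0.1 kcal/mol); what is counted is what the change of the kind of energy does to a pair's gap, not the error of the harmonic treatment.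

For this pair the gap's move is 0.1 kcal/mol: within the 0.4 kcal/mol that covers eight cases of ten; the nitro member has the lower barrier in electronic energy and in the zero-point-corrected energy alike: the order holds.

How often such an estimate holds was counted on some computed cases of the class; for further cases it may hold less often.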